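I start with the bonds, and I keep the reaction in view: `CC(C)(N)[N:3]=[C:1]=O.C=[CH2:4]>>C=[CH:4][C:1](=O)[NH:3]C(C)(C)N`. C1-C4 forms. N3-H4 forms. C4-H4 breaks. N3-C1 drops to a single bond. That is the whole list. H4 travels from C4 of `C=[CH2:4]` to N3, and C4 binds C1 in the same step. C4 keeps its double bond to the other carbon of that partner, and C1 keeps its oxygen. I count the reacting atoms at the transition state: C1, C4, H4 and N3, a ring of four atoms. All four members share this ring and this list of bonds.

Now I look for what differs. It is the group on N3. That group is joined to N3 through a carbon, and N3 is a reacting atom, one atom away from C1. The bond from N3 to that carbon neither forms nor breaks. I write the four partners out and read the attached carbon in each. The 2-aminopropan-2-yl member has `CC(C)(N)N=C=O`, where that carbon bears two methyl groups and an amino group. In the carbamimidoyl member, `[H]/N=C(/N)N=C=O`, it bears an amino group and a double bond to a further nitrogen. The dihydroxymethyl member brings `O=C=NC(O)O`, with two hydroxyl groups and a hydrogen on that carbon. Then `CC(C)N=C=O`, the isopropyl member, with two methyl groups and a hydrogen.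

I sort them by what is drawn. The carbamimidoyl and dihydroxymethyl members each have two atoms other than carbon and hydrogen on the attached carbon. The 2-aminopropan-2-yl member has one such atom, and the isopropyl member has none. There is a second cut as well. The carbamimidoyl member alone has a double bond at the attached carbon.

Two questions are open. How high is the climb for each member? And which other quantity changes from member to member along with that climb?

Energies now. What follows is electronic energy at ωB97M-V/def2-TZVP on geometries from B3LYP-D3(BJ)/def2-SVP in the gas phase wherever nothing else is named, with each barrier counted from the complex of the two partners. I pair the two members that carry an amino group: the barrier in electronic energy above the complex of the two partners at ωB97M-V/def2-TZVP//B3LYP-D3(BJ)/def2-SVP in the gas phase for the carbamimidoyl member, 60.9 kcal/mol, is lower than that for the 2-aminopropan-2-yl member, 64.8 kcal/mol. The other two go side by side as well: the barrier in electronic energy above the complex of the two partners at ωB97M-V/def2-TZVP//B3LYP-D3(BJ)/def2-SVP in the gas phase for the dihydroxymethyl member, 63.1 kcal/mol, and that for the isopropyl member, 63.8 kcal/mol, are about the same. The four span a range of 3.9 kcal/mol between the lowest and the highest value of the barrier in electronic energy above the complex of the two partners at ωB97M-V/def2-TZVP//B3LYP-D3(BJ)/def2-SVP in the gas phase in the series.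

Now the reaction energies. In rising order of the reaction energy in electronic energy between the minima at the two ends of the path at ωB97M-V/def2-TZVP//B3LYP-D3(BJ)/def2-SVP in the gas phase: the dihydroxymethyl member, -19.3 kcal/mol, and the carbamimidoyl member, -18.7 kcal/mol, about the same; the isopropyl member, -15.4 kcal/mol; the 2-aminopropan-2-yl member, -14.1 kcal/mol. Does the reaction energy go along with the barrier here? Among the four members, in every pair that differs in both, the lower barrier in electronic energy above the complex of the two partners at ωB97M-V/def2-TZVP//B3LYP-D3(BJ)/def2-SVP in the gas phase goes with the lower reaction energy between the minima at the two ends of the path; in one further pair the barrier differs though the reaction energy does not.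

I turn to the transition state itself. By bond order is meant the Wiberg bond order in the IAO basis, by charge the IAO charge, at B3LYP-D3(BJ)/def2-SVP. Where does the saddle point stand on the path? The transition state is central in all four members. How far has C1-C4 come at that point? In rising order of the share of its change in bond order that C1-C4 has made at the transition state: the 2-aminopropan-2-yl member, 60%, and the isopropyl member, 60%, about the same; the carbamimidoyl member, 66%, and the dihydroxymethyl member, 66%, about the same. Does that share go along with the barrier? Among the four members, in every pair that differs in both, the lower barrier in electronic energy above the complex of the two partners at ωB97M-V/def2-TZVP//B3LYP-D3(BJ)/def2-SVP in the gas phase goes with the larger share of its change in bond order that C1-C4 has made at the transition state; in one further pair the barrier differs though that share does not.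

Now H4 in transit, and the two bonds it touches. I begin with the carbamimidoyl member: N3-H4 has covered 27% of the way to its product bond order at the transition state of the carbamimidoyl member, and C4-H4 has covered 46% of the way to its product bond order. Set against the new carbon-carbon bond, at the transition state of the carbamimidoyl member, N3-H4 is less advanced than C1-C4, and at the transition state of the carbamimidoyl member, C1-C4 is further along than C4-H4.

I go to the dihydroxymethyl member next. N3-H4 has covered 26% of the way to its product bond order at the transition state of the dihydroxymethyl member, and C4-H4 has covered 46% of the way to its product bond order. In the calculation, C1-C4 is further along than N3-H4 at the transition state of the dihydroxymethyl member, and at the transition state of the dihydroxymethyl member, C4-H4 is less advanced than C1-C4.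

The two members with methyl groups remain. N3-H4 has covered 30% of the way to its product bond order at the transition state of the 2-aminopropan-2-yl member, and C4-H4 has covered 49% of the way to its product bond order. Here at the transition state of the 2-aminopropan-2-yl member, N3-H4 is less advanced than C1-C4. I write the isopropyl member down beside it. N3-H4 has covered 30% of the way to its product bond order at the transition state of the isopropyl member, and C4-H4 has covered 48% of the way to its product bond order. For this group, at the transition state of the isopropyl member, N3-H4 is less advanced than C1-C4.

What does the breaking bond measure at the saddle point? I take the members with two such atoms on the attached carbon, and the optimised structures have C4-H4 measuring 1.24 Å at the transition state of the dihydroxymethyl member and C4-H4 measuring 1.24 Å at the transition state of the carbamimidoyl member. The two members with methyl groups have C4-H4 measuring 1.26 Å at the transition state of the 2-aminopropan-2-yl member and C4-H4 measuring 1.26 Å at the transition state of the isopropyl member.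

Then the atom that takes up H4, the one that carries the varied group. I read its charge in the same two pairs. The first pair has -0.46 e on N3 at the transition state of the dihydroxymethyl member and -0.44 e on N3 at the transition state of the carbamimidoyl member. The second pair has -0.45 e on N3 at the transition state of the 2-aminopropan-2-yl member and -0.43 e on N3 at the transition state of the isopropyl member.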